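Let us put on the board what the forecaster could see, and what it could not. It had the two structures, `CC1C[C:6](C)(N)[CH:1]1[OH:4]` and `C[CH:6](N)CC(C)[CH:1]=[O:4]`, the list of bonds that change, and the method; it had no computed number. The reactant is a four-membered carbon ring. C1 carries the hydroxyl group, made of O4 and H4. Its ring neighbour C6 carries a methyl group and an amino group. On the way to the product C6-C1 breaks, O4-H4 breaks, and C6-H4 forms, so the ring opens and C1 with O4 ends as an aldehyde. The atoms that take part are H4, O4, C1 and C6, and nothing else.

Now the reasoning from those drawings alone. The forecaster reasoned that a hydrogen crossing a ring of four reacting atoms should be costly. It thought that the opening of the carbocycle would take something off that cost. The forecaster judged that the groups on C6 would help only a little as C6-C1 gives way, and it expected C6 to accept the hydrogen without further penalty. The barrier was therefore expected to lie somewhat below that of a comparable shift in an open-chain alcohol. For the geometry, the forecaster pictured the hydrogen roughly midway, and it expected H4 to stay somewhat closer to O4 than to C6 because it thought the bond to oxygen the stronger one. The forecaster concluded that the transition state would be central.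

We turn to the calculation and begin with the geometry of the hydrogen. On the oxygen side the optimised structures have an O4-H4 distance of 0.97 Å at the reactant end of the path and an O4-H4 distance of 1.32 Å at the transition state. For that distance, the forecast of 1.25 Å for O4-H4 was 0.07 Å too short, which counts as a hit. On the carbon side we find a C6-H4 distance of 1.59 Å, against a C6-H4 distance of 1.11 Å at the product end of the path. The blind forecast of 1.45 Å for C6-H4 at the transition state was 0.14 Å too short, which counts as a hit. The ring bond goes from a C6-C1 distance of 1.56 Å at the reactant end of the path to a C6-C1 distance of 1.97 Å at the transition state.

How far has each bond come at the saddle point? One convention for this: by bond order is meant the Wiberg bond order in the IAO basis, by charge the IAO charge, at B3LYP-D3(BJ)/def2-SVP. Bond by bond, O4-H4 stands at 70% of its change in bond order at the transition state, C6-C1 stands at 54% of its change in bond order, and C6-H4 stands at 17% of its change in bond order. We also note that on average the three forming and breaking bonds stand at 47% of their change in bond order. As to where the saddle point lies on the path, the blind forecast that the transition state would be central holds: the transition state is central.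

That leaves the height. Our convention for energies: barriers are counted from the minimum at the reactant end of the path; unless something else is named they are given in electronic energy, in the gas phase, at ωB97M-V/def2-TZVP//B3LYP-D3(BJ)/def2-SVP. The geometry level by itself yields a barrier of 75.5 kcal/mol in electronic energy above the minimum at the reactant end of the path at B3LYP-D3(BJ)/def2-SVP in the gas phase. The ring opening comes with a reaction energy in electronic energy between the minima at the two ends of the path at ωB97M-V/def2-TZVP//B3LYP-D3(BJ)/def2-SVP in the gas phase that comes to -6.4 kcal/mol. The climb to the saddle point comes out as a barrier of 78.6 kcal/mol in electronic energy above the minimum at the reactant end of the path at ωB97M-V/def2-TZVP//B3LYP-D3(BJ)/def2-SVP in the gas phase. Here the blind forecast of 48.0 kcal/mol for the barrier in electronic energy above the minimum at the reactant end of the path at ωB97M-V/def2-TZVP//B3LYP-D3(BJ)/def2-SVP in the gas phase was 30.6 kcal/mol too low.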